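The forecaster could see the structures of this step and the bonds that change, and it could see no number of the calculation. The step as drawn is `C[NH:9][CH:7](C)[CH:3](N)C[CH:1]=[CH2:4]>>C/[N:9]=[CH:7]\C.N[CH:3]1C[CH:1]1[CH3:4]`. On the left, N9 carries H9 and a methyl group and is bonded to C7, which bears a second methyl group. C7 is bonded to C3, which bears an amino group, and a methylene group links C3 to C1 of a terminal double bond between C1 and C4. On the right stand two molecules: the imine `C/[CH:7]=[N:9]\C` and `[CH3:4][CH:1]1C[CH:3]1N`, a three-membered ring with an amino group on C3 and a methyl group on C1. Two bonds form, C4-H9 and C3-C1, and two break, H9-N9 and C3-C7. C7-N9 rises to a double bond and C1-C4 drops to a single bond. The reacting atoms are H9, N9, C7, C3, C1 and C4.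

The forecaster pictured a cyclic rearrangement around these six atoms. It reasoned that a plain carbon-carbon single bond would be a poor bond to give up. It expected the closing three-membered ring to push the barrier up as well. The forecaster judged that the amino group on C3 and the methyl groups on C7 and N9 would give only slight relief. It concluded that the costs would outweigh that relief. The forecaster reasoned that coupled bond making and bond breaking would keep the changes roughly in balance. It expected C3-C1 to be partly formed and C3-C7 to be stretched beyond a normal single bond. The forecaster argued that the stable imine would offset the three-membered ring in the energy of reaction. It expected a central transition state.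

The height of the climb comes next. The level is ωB97M-V/def2-TZVP//B3LYP-D3(BJ)/def2-SVP in the gas phase and the energies are given in electronic energy, unless something else is named; a barrier is counted from the minimum at the reactant end of the path. Keeping the structures of the saddle point and of the minima on both sides as B3LYP-D3(BJ)/def2-SVP gave them, the barrier in electronic energy above the minimum at the reactant end of the path in the gas phase is 73.9 kcal/mol at B3LYP-D3(BJ)/def2-SVP, 83.0 kcal/mol at M06-2X/def2-TZVP and 85.3 kcal/mol at ωB97M-V/def2-TZVP. The blind forecast of 61.0 kcal/mol for the barrier in electronic energy above the minimum at the reactant end of the path at ωB97M-V/def2-TZVP//B3LYP-D3(BJ)/def2-SVP in the gas phase lies 24.3 kcal/mol under the calculated value. The step also carries an 18.4 kcal/mol reaction energy in electronic energy between the minima at the two ends of the path at ωB97M-V/def2-TZVP//B3LYP-D3(BJ)/def2-SVP in the gas phase. At this level the step is uphill, so the imine offsets the three-membered ring less than the forecaster expected.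

The path runs in one stage, through a saddle point with a single imaginary frequency of 1427i cm-1. Within the mode, C4-H9 makes up 53% of the stretching of the four forming and breaking bonds in the imaginary mode, and H9-N9 makes up 46% of the stretching of the four forming and breaking bonds in the imaginary mode. For the two carbon-carbon bonds, C3-C1 makes up 0% of the stretching of the four forming and breaking bonds in the imaginary mode, and C3-C7 makes up 0% of the stretching of the four forming and breaking bonds in the imaginary mode.

The closing ring bond appears in the optimised structures as C3-C1 measuring 2.06 Å at the transition state, with C3-C1 measuring 1.50 Å at the product end of the path. The blind forecast of 2.15 Å for C3-C1 at the transition state is 0.09 Å longer than the calculated value and counts as a hit. The carbon-carbon bond that breaks spans C3-C7 measuring 1.56 Å at the reactant end of the path, then C3-C7 measuring 2.51 Å at the transition state. The forecast of 2.10 Å for C3-C7 is 0.41 Å shorter than the calculated value. The hydrogen on its way from N9 to C4 shows H9-N9 measuring 1.02 Å at the reactant end of the path, then H9-N9 measuring 1.25 Å at the transition state. At the receiving carbon the calculation has C4-H9 measuring 1.41 Å, then C4-H9 measuring 1.10 Å at the product end of the path.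

The electronic side of the hydrogen transfer needs a definition: by bond order is meant the Wiberg bond order in the IAO basis, by charge the IAO charge, at B3LYP-D3(BJ)/def2-SVP. For N9 the calculation assigns a charge of -0.40 e on N9 at the reactant end of the path, then a charge of -0.28 e on N9 at the transition state. For C4 it assigns a charge of -0.30 e on C4 at the reactant end of the path, then a charge of -0.44 e on C4 at the transition state.

How far have the bonds come? The bond order of C4-H9 at the transition state, 0.40, and that of C3-C1, 0.43, are about the same. The bond order of C3-C7 at the transition state, 0.28, is smaller than that of H9-N9, 0.49. The two bonds between drawn single and double stand at a C7-N9 bond order of 1.48 at the transition state and a C1-C4 bond order of 1.35. As a share of the whole change, C3-C7 stands at 71% of its change in bond order, and H9-N9 stands at 47% of its change in bond order. For the two forming bonds, C4-H9 stands at 43% of its change in bond order, and C3-C1 stands at 44% of its change in bond order. At the transition state, C4-H9, C3-C1 and H9-N9 are about equally far along. C3-C7 is ahead of them, so the changes are less evenly balanced than the forecaster expected. The four forming and breaking bonds have made 51% of their change in bond order on average at the transition state. The blind forecast that the transition state would be central holds: this is a central transition state.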